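Let us start with what is on the board. On the left stands `O=[C:1]=[C:9](F)F`. Its carbon C1 carries the oxygen and is double-bonded on its other side to C9, and C9 carries two fluorines. On the right stands `CC(C)(C)[C:2]#[CH:7]`. Its triple bond joins C2, which carries the tert-butyl group, to C7, which carries one hydrogen. So each molecule brings two unlike carbons, and each carbon of the triple bond must end up bonded to one carbon of the other molecule.

We can pair them in two ways. One pairing joins C7 to C1 and C2 to C9: this is the unsubstituted carbon to carbonyl carbon path, drawn as `O=[C:1]=[C:9](F)F.CC(C)(C)[C:2]#[CH:7]>>CC(C)(C)[C:2]1=[CH:7][C:1](=O)[C:9]1(F)F`. Here C1-C7 forms, C9-C2 forms, and the product is `CC(C)(C)[C:2]1=[CH:7][C:1](=O)[C:9]1(F)F`. The other pairing joins C2 to C1 and C7 to C9: this is the substituted carbon to carbonyl carbon path, drawn as `O=[C:1]=[C:9](F)F.CC(C)(C)[C:2]#[CH:7]>>CC(C)(C)[C:2]1=[CH:7][C:9](F)(F)[C:1]1=O`. Here C1-C2 forms, C9-C7 forms, and the product is `CC(C)(C)[C:2]1=[CH:7][C:9](F)(F)[C:1]1=O`. Each product holds a four-membered ring. In the one, the carbon bearing the tert-butyl group is bonded to the difluorinated carbon; in the other, it is bonded to the carbonyl carbon. On both routes C9-C1 drops to a single bond and C2-C7 drops to a double bond. What can we say about the two pairings from the drawings alone?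

The forecaster reasoned that the reaction would run through C1. It reasoned that the oxygen and the two fluorines would leave C1 short of electrons. The forecaster expected that the alkyne would supply those electrons. The forecaster argued that the bond to C1 would be far advanced before the bond to C9 developed. The forecaster thought that the choice between the alkyne carbons would depend on where positive charge could best spread. Binding C7 to C1 would leave that charge on C2, where the tert-butyl group should stabilise it. Binding C2 to C1 would throw it onto C7 with nothing there to stabilise it. The forecaster expected that the unsubstituted carbon to carbonyl carbon path would have the lower barrier, and it guessed a size for the gap.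

What follows is electronic energy at ωB97M-V/def2-TZVP on geometries from B3LYP-D3(BJ)/def2-SVP in the gas phase wherever nothing else is named, with each barrier counted from the separated molecules. On the ordering of the two paths, the blind forecast that the unsubstituted carbon to carbonyl carbon path would have the lower barrier holds: the barrier in electronic energy above the separated molecules at ωB97M-V/def2-TZVP//B3LYP-D3(BJ)/def2-SVP in the gas phase on the substituted carbon to carbonyl carbon path, 6.1 kcal/mol, is higher than that on the unsubstituted carbon to carbonyl carbon path, 4.6 kcal/mol. The blind forecast of 4.0 kcal/mol for the gap by which the unsubstituted carbon to carbonyl carbon path would lie below the other, both barriers taken in electronic energy above the separated molecules at ωB97M-V/def2-TZVP//B3LYP-D3(BJ)/def2-SVP in the gas phase, came out 2.5 kcal/mol too large.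

Now we walk each path to its transition state. Charges are IAO charges and bond orders are Wiberg bond orders in the IAO basis, at B3LYP-D3(BJ)/def2-SVP.

Take the unsubstituted carbon to carbonyl carbon path. In the calculation, C1-C7 has made 33% of its change in bond order at the transition state of the unsubstituted carbon to carbonyl carbon path, and C9-C2 has made 8% of its change in bond order. At the transition state of the unsubstituted carbon to carbonyl carbon path, C1-C7 is further along than C9-C2. Turning to the two alkyne carbons in this structure, we read a charge of -0.19 e on C7 at the transition state of the unsubstituted carbon to carbonyl carbon path and a charge of 0.08 e on C2.

Now the substituted carbon to carbonyl carbon path, with its new pairing of atoms. The optimised structure has this: C1-C2 has made 34% of its change in bond order at the transition state of the substituted carbon to carbonyl carbon path, and C9-C7 has made 9% of its change in bond order. Here too we can state the relation of the two bonds: at the transition state of the substituted carbon to carbonyl carbon path, C9-C7 is less advanced than C1-C2. The alkyne carbons of this structure carry a charge of 0.04 e on C2 at the transition state of the substituted carbon to carbonyl carbon path and a charge of -0.15 e on C7. For the position along the path, the transition state is early in both paths.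

Let us set the two saddle points side by side. The barrier in electronic energy above the separated molecules at ωB97M-V/def2-TZVP//B3LYP-D3(BJ)/def2-SVP in the gas phase of the substituted carbon to carbonyl carbon path lies 1.5 kcal/mol above that of the unsubstituted carbon to carbonyl carbon path. The unsubstituted carbon to carbonyl carbon path is favoured over the substituted carbon to carbonyl carbon path, of the paths computed.

What do we see at the atom that both paths attack? At the carbonyl carbon, the charge on C1 at the transition state of the unsubstituted carbon to carbonyl carbon path, 0.27 e, and that at the transition state of the substituted carbon to carbonyl carbon path, 0.26 e, are about the same. And what of the two products at the far end of each path? Here the reaction energy in electronic energy between the separate, relaxed molecules of the two sides at ωB97M-V/def2-TZVP//B3LYP-D3(BJ)/def2-SVP in the gas phase on the unsubstituted carbon to carbonyl carbon path, -74.8 kcal/mol, and that on the substituted carbon to carbonyl carbon path, -74.6 kcal/mol, are about the same.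

One last look, on the level used for the geometries: the barrier in electronic energy above the separated molecules at B3LYP-D3(BJ)/def2-SVP in the gas phase on the substituted carbon to carbonyl carbon path, 1.5 kcal/mol, is higher than that on the unsubstituted carbon to carbonyl carbon path, 0.0 kcal/mol.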